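`O=[C:4]1[CH2:8][C:9](c2cccc(Cl)c2)=[C:6](Cl)[CH2:3][O:7]1>>O=[C:4]=[O:7].Clc1cccc([C:9](=[CH2:8])[C:6](Cl)=[CH2:3])c1`

`C[Si](C)(C)[C:9]1=[C:6](Cl)[CH2:3][O:7][C:4](=O)[CH2:8]1>>C[Si](C)(C)[C:9]([C:6](Cl)=[CH2:3])=[CH2:8].O=[C:4]=[O:7]`

The pair shown is made of two reactions of a single class: from left to right as drawn, a retro-hetero-Diels-Alder loss of carbon dioxide from a 3,6-dihydro-2-pyranone to a diene each time.

Both the 3-chlorophenyl member and the trimethylsilyl member have on the left-hand side one molecule with a six-membered ring of C4, C8, C9, C6, C3 and O7. In this ring C4 bears the carbonyl oxygen, C6 bears a chlorine atom, a double bond joins C9 and C6, and O7 links C3 to C4. On the right-hand side of each reaction stand two molecules: carbon dioxide, made up of C4, O7 and the carbonyl oxygen, and an open-chain diene with the atom sequence C3, C6, C9, C8. Two ring bonds are gone on the right-hand side: C8-C4 breaks and C3-O7 breaks. C8-C9 rises to a double bond, C6-C3 rises to a double bond and O7-C4 rises to a double bond, while C9-C6 drops to a single bond. The two members differ in the group on C9: a 3-chlorophenyl group, joined through a ring carbon, in the 3-chlorophenyl member, and a trimethylsilyl group, joined through silicon, in the trimethylsilyl member. On the left-hand side this group sits on a ring atom next to C8, whose bond to C4 breaks, and two bonds from C3, whose bond to O7 breaks. On the right-hand side it sits on C9 as an inner carbon of the diene, bonded to C6 and to the methylene end C8.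

The same structures, optimised at B3LYP-D3(BJ)/def2-SVP, are used for both kinds of energy, and the harmonic frequencies come from that level; which member has the lower, that is the more negative, reaction energy is said only for differences above 1.0 kcal/mol; one definition serves both members: right-hand side less left-hand side, taken between the separate, relaxed molecules of the two sides; what is compared throughout is the reaction energy at B3LYP-D3(BJ)/def2-SVP in the gas phase; each free energy is that of ideal gases at 1 atm and 298.15 K; one molecule ends as two in both reactions: translation and rotation are gained at the cost of vibration, a gain of entropy that the free energy counts and the electronic energy does not. The 3-chlorophenyl member has a reaction energy of 3.0 kcal/mol in electronic energy, the trimethylsilyl member one of 4.9 kcal/mol; the difference comes to 1.9 kcal/mol, and the lower value belongs to the 3-chlorophenyl member. The 3-chlorophenyl member's reaction energy in free energy amounts to -11.7 kcal/mol, the trimethylsilyl member's to -9.7 kcal/mol; the two differ by 2.0 kcal/mol, with the 3-chlorophenyl member the lower. The trimethylsilyl member's reaction energy less the 3-chlorophenyl member's equals the energy of an exchange on paper, in which the trimethylsilyl member's reaction runs forwards and the 3-chlorophenyl member's backwards. As the kind of energy changes, the 3-chlorophenyl member's reaction energy shifts by -14.7 kcal/mol, the trimethylsilyl member's by -14.6 kcal/mol; the difference reads +1.9 kcal/mol in electronic energy and +2.0 kcal/mol in free energy and so changes by 0.1 kcal/mol. From 247 reactions of this class 300 pairs were formed and counted: by size, reaction energies shift by 14.4 kcal/mol in the median and differences change by 0.5 kcal/mol; eight in ten differences change by no more than 1.2 kcal/mol; ranking is possible in electronic energy for 215 pairs: in free energy the ranking comes out the same in 176, opposite in 1, too close to call in 38; that count includes this pair. If a further pair from the class is to be judged, no correction is applied: the difference in electronic energy is taken over in free energy, and eight times out of ten that misses by 1.2 kcal/mol or less; of the 215 ranked pairs the ranking survives in 176; one reaction energy alone shifts by 14.4 kcal/mol in the median, at least double the 0.5 kcal/mol of a difference; whether the harmonic treatment is right in itself, these counts do not say. The rule, applied to this pair, misses by 0.1 kcal/mol, within the 1.2 kcal/mol allowed; in electronic energy as in free energy, the lower reaction energy belongs to the 3-chlorophenyl member.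

How often such an estimate holds was counted on some computed cases of the class; for further cases it may hold less often.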